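A forecaster working blind has the structures, the bonds that change, the level and the medium in view, and no number from the calculation. The reaction as drawn is `C1C[N+:8]([O-:4])=[CH:6]C1.CO/[CH:9]=[CH:2]/C>>CO[C@H:9]1[C@H:6]2CCC[N:8]2[O:4][C@@H:2]1C`. The step drawn here, read from left to right, is a 1,3-dipolar cycloaddition of a nitrone to an alkene. Here partner A is `[O-:4][N+:8]1=[CH:6]CCC1`, which bears O4, C6 and N8, and partner B is `C/[CH:2]=[CH:9]/OC`, which bears C2 and C9. Partner A is a ring of five atoms in which N8 carries O4 and a double bond to C6; N8 bears the formal positive charge and O4 the formal negative one. Partner B is an open chain with a double bond between C9 and C2; C9 carries the methoxy group and C2 the methyl group. Reading across the arrow, C6-C9 forms and O4-C2 forms, so a new ring of five atoms closes through O4, N8, C6, C9 and C2. That ring shares the C6-N8 edge with the old ring. C6-N8 drops to a single bond, and C9-C2 drops to a single bond. In the product, C6 is bonded to N8 and C9, and O4 is bonded to N8 and C2; the methoxy group stays on C9, and the methyl group stays on C2.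

The forecaster reasoned that partner B would be nucleophilic chiefly at C2, and that C6 would be the electrophilic end of the dipole. The forecaster argued that joining C6 to C9 would leave the preferred frontier overlap partly unused. The forecaster expected a barrier above that of a perfectly matched pair of partners. The forecaster judged that neither partial bond would enjoy an ideal polarization. The forecaster expected C6-C9 to be the slightly longer partial bond and O4-C2 to be a little shorter. The forecaster reasoned that a strongly exothermic step should have an early transition state.

In the calculation, unless something else is named, an energy here is an electronic energy at ωB97M-V/def2-TZVP on geometries from B3LYP-D3(BJ)/def2-SVP in the gas phase and a barrier is counted from the separated molecules. Across the whole step the calculation finds a reaction energy of -31.0 kcal/mol at ωB97M-V/def2-TZVP//B3LYP-D3(BJ)/def2-SVP in the gas phase, in electronic energy, between the separate, relaxed molecules of the two sides. Between the two ends, the path runs in one stage. The transition state on this path is the exo one, with its reacting atoms in a ring of five atoms. Endo and exo go by the alkene's methyl group here, and not by its ether group. How high is that saddle point? On the geometries optimised at B3LYP-D3(BJ)/def2-SVP, the saddle point's and those of the minima on both sides, the barrier in electronic energy above the separated molecules in the gas phase comes to 9.9 kcal/mol at B3LYP-D3(BJ)/def2-SVP, 10.4 kcal/mol at B3LYP-D3(BJ)/6-31G(d), 15.7 kcal/mol at ωB97X-D/6-311+G(d,p), 18.1 kcal/mol at ωB97X-D/def2-TZVP and 15.0 kcal/mol at ωB97M-V/def2-TZVP. The blind forecast of 19.0 kcal/mol for the barrier in electronic energy above the separated molecules at ωB97M-V/def2-TZVP//B3LYP-D3(BJ)/def2-SVP in the gas phase was 4.0 kcal/mol too high.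

The saddle point can also be split into its two distorted partners. The 16.5 kcal/mol of electronic energy to distort partner A, the 15.8 kcal/mol of electronic energy to distort partner B and the electronic interaction energy of -22.4 kcal/mol between them add up to the barrier of 9.9 kcal/mol in electronic energy above the separated molecules at B3LYP-D3(BJ)/def2-SVP in the gas phase. Turning from the isolated pair to continuum media, the barrier, counted from the separated molecules, rises by 2.9 kcal/mol on the way from the gas phase into the SMD (solvation model based on density) continuum model of toluene, at B3LYP-D3(BJ)/def2-SVP, in electronic energy. Likewise, the barrier, counted from the separated molecules, rises by 4.4 kcal/mol on the way from the gas phase into the SMD (solvation model based on density) continuum model of acetonitrile, at B3LYP-D3(BJ)/def2-SVP, in electronic energy. The frontier orbitals of the separated partners come next. The gap from the HOMO of partner A to the LUMO of partner B at B3LYP-D3(BJ)/def2-SVP, 6.7 eV, is larger than the gap from the HOMO of partner B to the LUMO of partner A at B3LYP-D3(BJ)/def2-SVP, 5.4 eV.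

The geometry of the step comes next, with the carbon-carbon contact as its opening item. The optimised structures contain a C6-C9 distance of 1.55 Å at the product end of the path and a C6-C9 distance of 2.14 Å at the transition state. The forecast of 2.22 Å for C6-C9 was 0.08 Å too long, which counts as a hit. The same structures contain an O4-C2 distance of 1.44 Å at the product end of the path and an O4-C2 distance of 2.08 Å at the transition state. The forecast of 2.12 Å for O4-C2 was 0.04 Å too long, which counts as a hit.

How far have the bonds come? For this question, the charges are IAO charges and the bond orders are of Wiberg's kind, in the IAO basis, at B3LYP-D3(BJ)/def2-SVP. The two forming bonds carry a bond order of 0.41 for C6-C9 at the transition state and a bond order of 0.36 for O4-C2. Three other bonds of the reacting ring carry a bond order of 1.31 for C6-N8, a bond order of 1.45 for C9-C2 and a bond order of 1.22 for O4-N8. C6-C9 stands at 43% of its change in bond order, and O4-C2 stands at 38% of its change in bond order. On average the two forming bonds stand at 40% of their change in bond order, with a synchronicity of 0.94 at the transition state. The blind forecast that the transition state would be early does not hold: the saddle point is central.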